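Start with what the drawing shows. In `COC(=O)[CH:6]=[N+:3]=[N-:4]` the carbon C6 carries a methyl ester group and is joined to N3, which is joined to the end nitrogen N4. In `NC(=O)[CH:9]=[CH2:5]` the carbon C9 bears a primary amide group, and C5 is a plain methylene end. The product `COC(=O)[C@@H:6]1[N:3]=[N:4][C@@H:9](C(N)=O)[CH2:5]1` is a ring of five atoms. C6-C5 forms and N4-C9 forms, and C5-C9 and C6-N3 each drop to a single bond.

The forecaster reasoned that the ester group should dampen the push from C6. It reasoned that the amide group pulls on the alkene, so the two groups would partly offset each other. The forecaster thought that the open methylene end should still keep the climb within easy reach. For the energy of reaction it reasoned that two pi bonds would be traded for two sigma bonds, and that the heat set free should be tempered by the loss of conjugation between alkene and amide.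

Now an energy is needed, and for what comes next the level is ωB97M-V/def2-TZVP//B3LYP-D3(BJ)/def2-SVP in the gas phase and the energies are given in electronic energy, unless something else is named; a barrier is counted from the separated molecules. For this saddle point the calculation finds a barrier in electronic energy above the separated molecules at ωB97M-V/def2-TZVP//B3LYP-D3(BJ)/def2-SVP in the gas phase that comes to 13.5 kcal/mol. On that height, the blind forecast of 15.0 kcal/mol for the barrier in electronic energy above the separated molecules at ωB97M-V/def2-TZVP//B3LYP-D3(BJ)/def2-SVP in the gas phase was 1.5 kcal/mol too high, which counts as a hit. The product side comes out with a reaction energy in electronic energy between the separate, relaxed molecules of the two sides at ωB97M-V/def2-TZVP//B3LYP-D3(BJ)/def2-SVP in the gas phase that comes to -34.7 kcal/mol. The blind forecast of -35.0 kcal/mol for the reaction energy in electronic energy between the separate, relaxed molecules of the two sides at ωB97M-V/def2-TZVP//B3LYP-D3(BJ)/def2-SVP in the gas phase was 0.3 kcal/mol too low, which counts as a hit.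

The same saddle point can be quoted in other kinds of energy. With the vibrations counted at rest there is a barrier in electronic energy with zero-point energy above the separated molecules at ωB97M-V/def2-TZVP//B3LYP-D3(BJ)/def2-SVP in the gas phase that comes to 14.9 kcal/mol. The enthalpy of activation is the heat content of the transition state minus that of the starting materials, thermal energy included. Here it appears as a barrier in enthalpy above the separated molecules at ωB97M-V/def2-TZVP//B3LYP-D3(BJ)/def2-SVP in the gas phase that comes to 14.3 kcal/mol. The next kind is the free energy, which reads as a barrier in free energy (harmonic, 1 atm) above the separated molecules at ωB97M-V/def2-TZVP//B3LYP-D3(BJ)/def2-SVP in the gas phase that comes to 27.1 kcal/mol. Treating the soft vibrations with care and changing the standard state leaves a barrier in free energy (low modes after Grimme, 1 M) above the separated molecules at ωB97M-V/def2-TZVP//B3LYP-D3(BJ)/def2-SVP in the gas phase that comes to 26.4 kcal/mol.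

The other question is where the count begins. The two partners can first form a complex, and from it the computed climb is a barrier in electronic energy above the complex of the two partners at ωB97M-V/def2-TZVP//B3LYP-D3(BJ)/def2-SVP in the gas phase that comes to 19.1 kcal/mol. As to the distance between the two zeros, counted from the complex of the two partners the barrier in electronic energy at B3LYP-D3(BJ)/def2-SVP in the gas phase is 7.3 kcal/mol higher than counted from the separated molecules. The depth of the complex is no sharp number here: in a double-zeta basis close partners borrow each other's basis functions, and that lowers both the complex and the transition state by a few kcal/mol against the separated molecules.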